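`CC[C:1]#[N+:3][CH2-:6].CC(C)(C)[C:5]#[CH:8]`

Student: Could you take me through this reaction, from the two starting molecules to the ring?

Tutor: Gladly, and we start with the bonds. Two bonds have to be made, C1-C5 and C6-C8, in the reaction as drawn, `CC[C:1]#[N+:3][CH2-:6].CC(C)(C)[C:5]#[CH:8]>>CC[C:1]1=[N:3][CH2:6][CH:8]=[C:5]1C(C)(C)C`, and none has to break outright. Let us read the left side atom by atom. In the left-hand molecule the ethyl group is bonded to C1, C1 is joined to N3 by a triple bond, and N3 carries the methylene end C6. As drawn, N3 bears a formal positive charge and C6 a formal negative charge. In the other molecule C5 carries the tert-butyl group, C8 carries one hydrogen, and C5-C8 is drawn as a triple bond.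

Now the right side. C1 is bonded to C5, C6 is bonded to C8, and C1-N3 and C5-C8 are each drawn as a double bond. The right-hand molecule contains a five-membered ring. Walking round it from C1, we meet N3, C6, C8 and C5, and then come back to C1. The ethyl group is still on C1, the tert-butyl group is still on C5, and the hydrogen has stayed on C8. C6 is now a plain methylene group between N3 and C8, and neither of the two atoms C6 and N3 bears a formal charge any more. Each new bond joins an end of one molecule to an end of the other: C1 and C6 are the two ends of the chain C1, N3, C6, while C5 and C8 are the two ends of the alkyne unit.

The step drawn here, read from left to right, is a 1,3-dipolar cycloaddition of a nitrile ylide to an alkyne.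

Now for the path itself. One convention for the energies: what follows is electronic energy at B3LYP-D3(BJ)/def2-SVP in the gas phase, with each barrier counted from the complex of the two partners, wherever nothing else is named. And one for the bonds: by bond order is meant the Wiberg bond order in the IAO basis, by charge the IAO charge. The path runs in one stage. The stretch of the path in which the bonds change is our ruler from here on.

Where on that stretch does the transition state lie? The transition state is reached at 27% of the stretch of the path in which the bonds change. For the atoms, look to the pairs C1 with C5 and C6 with C8: once 27% of the stretch of the path in which the bonds change lies behind, the electronic energy at B3LYP-D3(BJ)/def2-SVP in the gas phase has come to 10.9 kcal/mol above the complex of the two partners; C1-C5 measures 2.56 Å (bond order 0.19), C6-C8 measures 2.41 Å (0.22).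

How high is that barrier? The climb comes out as a barrier of 10.9 kcal/mol in electronic energy above the complex of the two partners at B3LYP-D3(BJ)/def2-SVP in the gas phase. Beside it stands a barrier of 11.8 kcal/mol in electronic energy above the complex of the two partners at ωB97M-V/def2-TZVP//B3LYP-D3(BJ)/def2-SVP in the gas phase.

How far have the two forming bonds come at the transition state? Early or late is judged here by the bond orders: on average the two forming bonds have come 20% of their way at the transition state (early under 40%, late over 60%), which makes it early; the place on the way, in per cent of the stretch, is a second measure.

What do C1-C5 and C6-C8 look like near the close of the stretch? Once 97% of the stretch of the path in which the bonds change lies behind, the electronic energy at B3LYP-D3(BJ)/def2-SVP in the gas phase has come to 63.8 kcal/mol below the complex of the two partners; C1-C5 measures 1.72 Å (bond order 0.95), C6-C8 measures 1.51 Å (1.01). At 97% of that stretch the path is not yet at its end: the energy there lies 22.2 kcal/mol above the minimum at the product end of the path. For the whole step the calculation gives a -86.0 kcal/mol reaction energy in electronic energy between the minima at the two ends of the path at B3LYP-D3(BJ)/def2-SVP in the gas phase.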